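`CC(C)[C:6](/[CH:7]=[N:1]/C)=[C:9](C)[CH3:4]>>CC(C)/[C:6](=[CH:7]/[NH:1]C)[C:9](C)=[CH2:4]`

`C[Si](C)(C)[C:6](/[CH:7]=[N:1]/C)=[C:9](C)[CH3:4]>>C[Si](C)(C)/[C:6](=[CH:7]/[NH:1]C)[C:9](C)=[CH2:4]`

The two reactions shown share their class: either one, taken from left to right as drawn, is a [1,5] sigmatropic shift of hydrogen from a methyl group, cis to the imine carbon and facing the lone pair of nitrogen, to the nitrogen of a 1-azadiene, giving a dienamine.

Notes on the drawings. One swap separates the two: the isopropyl member has an isopropyl group on C6 where the trimethylsilyl member has a trimethylsilyl group, attached through silicon. The named atoms are the same in both, so one account does for the pair.

Left-hand side, the azadiene: N1 carries a methyl group and a double bond to C7; C7 is joined to C6; C6 has a double bond to C9; C9 bears a further methyl group and C4, a methyl carbon that holds H4. Right-hand side, the dienamine: N1 holds the former H4 beside its methyl group, and C4 is a methylene end.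

Bond changes, as drawn: H4-N1 forms and H4-C4 breaks. C4-C9 rises to a double bond, and C6-C7 rises to a double bond. C9-C6 drops to a single bond, and C7-N1 drops to a single bond.

Place of the swapped group: on C6 on each side, so directly on an atom whose bonds change. C7 lies between C6 and N1, and C9 lies between C6 and C4.

Either member's reaction energy is a difference between the reactant and the product, each at its lowest located minimum: right-hand side less left-hand side; neither the kind of energy nor the level changes: each number is an electronic reaction energy at B3LYP-D3(BJ)/def2-SVP; two reaction energies within 1.0 kcal/mol of each other are too close to call; otherwise the more negative one is named as the lower; in the solvent model no structure is relaxed again: reactants and products stand as optimised in the gas phase.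

In the gas phase the reaction energy of the isopropyl member is 2.7 kcal/mol and that of the trimethylsilyl member -1.8 kcal/mol, so that the trimethylsilyl member lies 4.5 kcal/mol lower.

For the reaction energy in a conductor-like polarizable continuum model of acetonitrile the calculation returns 2.2 kcal/mol for the isopropyl member and -1.9 kcal/mol for the trimethylsilyl member; the two differ by 4.1 kcal/mol, with the trimethylsilyl member the lower.

Run the trimethylsilyl member's reaction forwards and the isopropyl member's backwards, on paper: the energy of that exchange is the trimethylsilyl member's reaction energy less the isopropyl member's.

The step from the gas phase to the conductor-like model of acetonitrile changes the reaction energy of the isopropyl member by -0.5 kcal/mol and that of the trimethylsilyl member by -0.1 kcal/mol; that takes the difference from -4.5 kcal/mol to -4.1 kcal/mol: a change of 0.4 kcal/mol.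

In this class, where 146 pairs of 120 reactions are counted, the median shift of a reaction energy is 0.7 kcal/mol in size, the median change of a difference 0.9 kcal/mol; eight in ten differences change by 1.9 kcal/mol or less; for the 95 pairs that can be ranked in the gas phase, the ranking in the conductor-like model of acetonitrile is the same in 87, reversed in none and too close to call in 8; the pairs counted for the class include this pair.

For one more pair from the class, take the difference in the conductor-like model of acetonitrile to be its value in the gas phase: within 1.9 kcal/mol of that value eight times out of ten; of the 95 ranked pairs the ranking survives in 87; single reaction energies are shifted no more than differences in this class: 0.7 kcal/mol against 0.9 kcal/mol in the median; the 1.9 kcal/mol reflects how the differences scatter, not how accurate the continuum model is.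

This pair: a change of 0.4 kcal/mol in the difference, within the 1.9 kcal/mol that covers eight pairs in ten; the ranking is the same both times: the trimethylsilyl member lies lower in the gas phase and in the conductor-like model of acetonitrile.

How often such an estimate holds was counted on some computed cases of the class; for further cases it may hold less often.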